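Student: What happens in `Cl[c:3]1nc[cH:4][n:2][n:6]1.FC(F)(F)c1cccc(C[C:1]#[CH:5])c1>>FC(F)(F)c1cccc(C[c:1]2[c:3](Cl)nc[cH:4][cH:5]2)c1.[N:2]#[N:6]`, and in what sequence do the bonds change?

Tutor: We begin with the frontier orbital energies of the two partners, and partner A is `Cl[c:3]1nc[cH:4][n:2][n:6]1`, which bears N2, C3, C4 and N6, and partner B is `[CH:5]#[C:1]Cc1cccc(C(F)(F)F)c1`, which bears C1 and C5. On the first molecule stand the HOMO of partner A at -7.0 eV at B3LYP-D3(BJ)/def2-SVP and the LUMO of partner A at -2.6 eV at B3LYP-D3(BJ)/def2-SVP. Across from them lie the HOMO of partner B at -7.2 eV at B3LYP-D3(BJ)/def2-SVP and the LUMO of partner B at -1.1 eV at B3LYP-D3(BJ)/def2-SVP. Which filled orbital lies closest to an empty orbital on the other molecule? The gap from the HOMO of partner B to the LUMO of partner A at B3LYP-D3(BJ)/def2-SVP, 4.6 eV, is smaller than the gap from the HOMO of partner A to the LUMO of partner B at B3LYP-D3(BJ)/def2-SVP, 5.9 eV.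

Now to the drawn structures. As drawn, from left to right, this step is a Diels-Alder reaction of a triazine or pyridazine with an alkyne in which dinitrogen leaves in the same kinetic step. From the saddle point the path followed at this level leads down to the aromatic ring and dinitrogen and passes the bicyclic adduct's geometry without stopping at a minimum. Partner A is a six-membered ring of three nitrogen and three carbon atoms, and N6 and N2 are the adjacent ring atoms between C3 and C4. Chlorine sits on C3 and hydrogen on C4. Partner B holds the triple bond between C1 and C5, where C1 carries the methylene group with its substituted benzene ring and C5 carries hydrogen. Two bonds have to form, C3-C1 and C4-C5, and C3-N6 and N2-C4 have to break, with N2 and N6 leaving in `N#N`.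

Does the carbon bearing chlorine bond at the same pace as the carbon bearing hydrogen? And how far have the ring bonds gone at the saddle point? The optimised structure has lengths of 2.37 Å for C3-C1 and 2.02 Å for C4-C5 and 1.38 Å for C3-N6 and 1.39 Å for N2-C4 at the transition state. The ring bonds start from C3-N6 measuring 1.33 Å at the reactant end of the path and N2-C4 measuring 1.33 Å.

To follow each bond on a common scale, note that by bond order is meant the Wiberg bond order in the IAO basis, by charge the IAO charge, at B3LYP-D3(BJ)/def2-SVP. In the calculation, the bond order of C3-C1 at the transition state, 0.27, is smaller than that of C4-C5, 0.43, and the bond order of C3-N6 at the transition state, 1.24, and that of N2-C4, 1.22, are about the same. Counted as progress, C4-C5 has made 30% of its change in bond order at the transition state, and C3-C1 has made 20% of its change in bond order. The four forming and breaking bonds have made 20% of their change in bond order on average, and the transition state is early. As for the sequence, along the path C4-C5 changes before C3-N6, and along the path C3-N6 and N2-C4 change together. The path runs in two stages through a single transition state, with no minimum between them.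

What moves in crossing the saddle point? The structure has a single imaginary frequency of 532i cm-1. In that motion, C4-C5 makes up 63% of the stretching of the four forming and breaking bonds in the imaginary mode, and C3-C1 makes up 34% of the stretching of the four forming and breaking bonds in the imaginary mode.

Next, the energy. Unless the sentence names something else, read every energy as electronic energy at ωB97M-V/def2-TZVP on geometries from B3LYP-D3(BJ)/def2-SVP in the gas phase and every barrier as measured from the separated molecules. What does it cost to bend each partner into its saddle-point shape, and what does their contact pay back? The 22.3 kcal/mol of electronic energy to distort partner A, the 14.0 kcal/mol of electronic energy to distort partner B and the electronic interaction energy of -18.3 kcal/mol between them add up to the barrier of 18.0 kcal/mol in electronic energy above the separated molecules at B3LYP-D3(BJ)/def2-SVP in the gas phase. How high is the climb with the convention just named? The calculation gives a barrier of 23.2 kcal/mol at ωB97M-V/def2-TZVP//B3LYP-D3(BJ)/def2-SVP in the gas phase, in electronic energy, above the separated molecules. And where does the step end? It closes with a reaction energy of -104.1 kcal/mol at ωB97M-V/def2-TZVP//B3LYP-D3(BJ)/def2-SVP in the gas phase, in electronic energy, between the separate, relaxed molecules of the two sides.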